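Student: For the reaction `c1cc(c[c:8]([CH:9]=[CH2:7])c1NS(=O)(=O)C)[C@H](NC(/C(C)=C/c1ccc(cc1)C(C)(C)C)=O)C.[N:5](C)(C)[CH2:6]>>c1cc(ccc1/C=C(/C(=O)N[C@@H](c1c[c:8]([CH:9][CH2:7][CH2:6][N:5](C)C)c(cc1)NS(C)(=O)=O)C)C)C(C)(C)C`, how large is the barrier, and what does the transition state look like?

Tutor: A blind forecaster thought that attack at C7 would leave a radical on C9 delocalised by the aryl ring. It reasoned that attack at the unsubstituted end would be favoured for that reason. The forecaster thought that the nitrogen lone pair would stabilise the radical on C6. It expected that radical to be somewhat less reactive than a simple alkyl radical, and it expected strongly nucleophilic behaviour too. The forecaster judged that the vinyl arene would be no especially electron-poor partner. It judged that the ortho sulfonamide group would be a mild net donor, and it concluded that polar acceleration would be slight. The remote amide and the tert-butyl aryl part were thought to be spectators.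

Next came the energy of the step. The forecaster reasoned that trading a pi bond for a sigma bond would make the step clearly exothermic. It expected an early transition state with the forming C7-C6 bond long. For the barrier, the forecaster pictured the radical resting against the large substrate. It pictured attractive contact with the ring and perhaps a weak contact from the sulfonamide hydrogen to the amine nitrogen. It reasoned that some of this attraction would be lost at the attack geometry. The forecaster concluded that this loss would raise the apparent barrier.

Keep those expectations in mind, and read the drawing with me. C6 is bonded to N5, which bears two methyl groups. C9 and C7 make up the vinyl group on the ring carbon C8. The sulfonamide nitrogen sits on the neighbouring ring carbon. C7-C6 is the one bond that forms, and C7-C9 turns into a single bond in the product.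

In kind, the step is an attack of a carbon radical at the unsubstituted end of a vinyl arene.

Now for the numbers. In what follows, barriers count from the complex of the two partners, in gas-phase electronic energy.

The neural network potential OrbMol v2 produced both geometries and energies.

Take the whole step before its barrier. The two sides differ by a -25.0 kcal/mol reaction energy between the minima at either end. For the climb itself, the computation returns a 4.4 kcal/mol barrier. The blind forecast of 8.0 kcal/mol for the barrier came out 3.6 kcal/mol too high. The barrier is counted from a single arrangement and conformer of the partners, and a lower one is not ruled out.

Let us go through the bonds one at a time, setting the three pictures side by side. The vinyl group has C7-C9 measuring 1.33 Å at the reactant end of the path, C7-C9 measuring 1.35 Å in the transition structure and C7-C9 measuring 1.49 Å in the path's last minimum. The link between the vinyl group and the ring has C9-C8 measuring 1.48 Å in the path's first minimum, C9-C8 measuring 1.46 Å in the transition state and C9-C8 measuring 1.41 Å at the product end of the path. On the amine side, the optimised structures have N5-C6 measuring 1.37 Å at the path's start, N5-C6 measuring 1.37 Å in the transition structure and N5-C6 measuring 1.45 Å in the path's last minimum.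

That leaves the new bond, the one your question really turns on. The product has C7-C6 at 1.55 Å at the path's product end, and the saddle point has C7-C6 at 2.43 Å in the transition state. The forecast of 2.34 Å for C7-C6 came out 0.09 Å too short. The potential imitates ωB97M-V in def2-TZVPD.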